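`O=[c:1]1[o:7][n:5][c:9](-[c:3]2ccc(-c3ccccc3F)cc2)[o:8]1`

Start with the five-membered ring of the starting material. Going round it, the atoms are C1, O7, N5, C9 and O8. C1 carries a carbonyl oxygen outside the ring and is bonded to both ring oxygens, O7 and O8. O7 is also bonded to N5, so the ring holds a link between nitrogen and oxygen. C9 stands between N5 and O8, and it carries the one substituent on the ring, an aryl group attached through C3. That aryl group is a benzene ring with, para to C3, a second benzene ring that bears a fluorine next to the link between the two rings. For someone planning around this compound, the neighbours are the thing to note: a single atom, C9, lies between C3 and N5, and O7 is the other neighbour of N5.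

The step as drawn is `O=[c:1]1[o:7][n:5][c:9](-[c:3]2ccc(-c3ccccc3F)cc2)[o:8]1>>O=[C:1]=[O:7].Fc1ccccc1-c1cc[c:3]([N:5]=[C:9]=[O:8])cc1`. As drawn, from left to right, this step is a loss of carbon dioxide from a dioxazolone to an isocyanate (the Lossen type).

Reading the two sides against each other, C3-N5 forms, so the aryl group ends up on nitrogen. C3-C9 breaks, N5-O7 breaks and C1-O8 breaks, which makes one new bond and three broken ones. C1 leaves with O7 and its carbonyl oxygen as carbon dioxide, and O7-C1 rises to a double bond. O8 stays on C9, and C9-O8 rises to a double bond, which completes the isocyanate on the aryl ring.

The saddle point of this change and the minima on both sides were optimised at B3LYP-D3(BJ)/def2-SVP. Every other level here is a single point on those structures. Two questions are open. How high is the barrier over this saddle point, and by how much does the number shift from level to level? Barriers are counted from the reactant at its lowest located minimum; unless something else is named they are given in electronic energy, in the gas phase, at B3LYP-D3(BJ)/def2-SVP.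

Take the shifts ahead of the barriers themselves. The level that keeps the basis set is B3LYP/def2-SVP, and there at B3LYP-D3(BJ)/def2-SVP, in electronic energy, the D3(BJ) dispersion term moves the barrier, counted from the reactant at its lowest located minimum, by 0.3 kcal/mol, which counts as about the same. The two remaining levels differ from the geometry's own level in functional and in basis set. In electronic energy in the gas phase, the change from B3LYP-D3(BJ)/def2-SVP to ωB97M-V/def2-TZVP//B3LYP-D3(BJ)/def2-SVP raises the barrier, counted from the reactant at its lowest located minimum, by 3.0 kcal/mol. For the other of the two, in electronic energy in the gas phase, the change from B3LYP-D3(BJ)/def2-SVP to ωB97X-D/6-311+G(d,p)//B3LYP-D3(BJ)/def2-SVP raises the barrier, counted from the reactant at its lowest located minimum, by 1.1 kcal/mol.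

Now the barriers themselves, for a chemist who wants the plain figures side by side. With the saddle point and the minima on both sides kept as optimised at B3LYP-D3(BJ)/def2-SVP, the barrier in electronic energy above the reactant at its lowest located minimum in the gas phase comes to 42.2 kcal/mol at B3LYP-D3(BJ)/def2-SVP, 42.5 kcal/mol at B3LYP/def2-SVP, 45.2 kcal/mol at ωB97M-V/def2-TZVP and 43.3 kcal/mol at ωB97X-D/6-311+G(d,p).

That leaves the balance between the ring on one side and carbon dioxide with the isocyanate on the other. The step comes with a -40.8 kcal/mol reaction energy in electronic energy between the separate, relaxed molecules of the two sides at B3LYP-D3(BJ)/def2-SVP in the gas phase. Next in the same order stands a -44.3 kcal/mol reaction energy in electronic energy between the separate, relaxed molecules of the two sides at B3LYP/def2-SVP//B3LYP-D3(BJ)/def2-SVP in the gas phase. The calculation then has a -37.8 kcal/mol reaction energy in electronic energy between the separate, relaxed molecules of the two sides at ωB97M-V/def2-TZVP//B3LYP-D3(BJ)/def2-SVP in the gas phase. The fourth entry is a -44.2 kcal/mol reaction energy in electronic energy between the separate, relaxed molecules of the two sides at ωB97X-D/6-311+G(d,p)//B3LYP-D3(BJ)/def2-SVP in the gas phase.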